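Let us start with what the forecaster could see: the structures, the bonds that change, the level, the medium and the question asked. It could see no energy, no length and no bond order from the calculation. So we put on the board exactly what it had, the step `c1cc[c:7]([O:6]/[CH:9]=[N:4]/C2CC2)cc1>>c1cc[c:7]([N:4](C2CC2)[CH:9]=[O:6])cc1`.

As drawn, from left to right, this step is a Chapman rearrangement.

Let us read the drawing slowly. On the left, C7 of a phenyl ring is bonded to O6, O6 is bonded to C9, and C9 carries a double bond to N4. N4 bears a cyclopropyl ring, and C9 bears a hydrogen. On the right, C7 is bonded to N4, and C9 carries a double bond to O6. The phenyl ring has no other group on it, and the cyclopropyl ring stays on N4 on both sides. So C7-N4 forms and C7-O6 breaks, while O6-C9 rises to a double bond and C9-N4 drops to a single bond.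

What would somebody make of this with only a pencil? The forecaster pictured an attack of N4 on C7, with O6 leaving that same carbon. The forecaster pictured C7, O6, C9 and N4 held in one cyclic arrangement at the transition state. C7 would carry both the incoming nitrogen and the outgoing oxygen at that point. The forecaster reasoned that a plain phenyl ring would offer nothing to carry negative charge at C7. The forecaster judged that the cyclopropyl group would hardly matter. From these considerations the forecaster guessed a value for the barrier. The forecaster argued that the cyclic geometry would force the two partial bonds to comparable lengths. It guessed a distance for each of them, with C7-O6 expected to be slightly the shorter. The forecaster concluded that the transition state would be central.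

Now we turn to the calculation. Here the level is ωB97M-V/def2-TZVP//B3LYP-D3(BJ)/def2-SVP in the gas phase, energies are told in electronic energy and a barrier is measured from the reactant at its lowest located minimum, save where something else is named.

For the step as a whole, we write down a -19.4 kcal/mol reaction energy between the reactant and the product, each at its lowest located minimum, in electronic energy at ωB97M-V/def2-TZVP//B3LYP-D3(BJ)/def2-SVP in the gas phase.

The climb comes out as a barrier of 45.9 kcal/mol above the reactant at its lowest located minimum, in electronic energy at ωB97M-V/def2-TZVP//B3LYP-D3(BJ)/def2-SVP in the gas phase. The blind forecast of 42.0 kcal/mol for the barrier in electronic energy above the reactant at its lowest located minimum at ωB97M-V/def2-TZVP//B3LYP-D3(BJ)/def2-SVP in the gas phase turned out 3.9 kcal/mol too low.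

What lies along the way from one end to the other? In the calculation, the path has a single stage, and the saddle point carries a single imaginary frequency of 644i cm-1.

Next we go to the geometry of that saddle point, one bond at a time. For the bond to nitrogen, we write C7-N4 at 1.43 Å at the product end of the path and C7-N4 at 1.89 Å at the transition state. The forecast of 2.05 Å for C7-N4 turned out 0.16 Å too long.

For the bond to oxygen, the optimised structure has C7-O6 at 1.38 Å at the reactant end of the path and C7-O6 at 1.79 Å at the transition state. The forecast of 1.90 Å for C7-O6 turned out 0.11 Å too long, which counts as a hit.

Lengths are only one way of looking at these bonds, so we add electronic measures. By bond order is meant the Wiberg bond order in the IAO basis, by charge the IAO charge, at B3LYP-D3(BJ)/def2-SVP.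

On the carbon of the ring, we find C7-N4 with a bond order of 0.48 at the transition state and C7-O6 with a bond order of 0.52. Around the formyl carbon, the calculation has O6-C9 with a bond order of 1.32 and C9-N4 with a bond order of 1.58.

For the charges, we set -0.29 e on O6 at the reactant end of the path beside -0.40 e on O6 at the transition state. We do the same on the nitrogen, with -0.32 e on N4 at the reactant end of the path beside -0.23 e on N4 at the transition state.

How far have the two bonds at C7 come by the saddle point? C7-N4 has covered 49% of the way to its product bond order, and C7-O6 has covered 49% of the way to its product bond order. The two forming and breaking bonds have made 49% of their change in bond order on average. The blind forecast that the transition state would be central holds: the saddle point is central.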